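Notes on this one, straight from the drawing. In `C[Se@:2](=[O:9])[C:4](C)(C)[CH2:1]c1c(F)c(F)c(F)c(F)c1F>>C[Se:2][OH:9].C[C:4](C)=[CH:1]c1c(F)c(F)c(F)c(F)c1F`, selenium Se2 carries a methyl group, a doubly bonded oxygen O9 and the carbon C4; C4 carries two methyl groups and the methylene carbon C1; C1 carries the pentafluorophenyl ring and two hydrogens, one of them named H1.

The step drawn here, read from left to right, is a selenoxide syn elimination.

The reactant is one molecule, with a stereo mark at Se2 and fluorine on all five ring carbons that are free of the side chain. The oxygen that takes up H1 is bonded to the selenium that loses C4, and the carbon that loses H1 is bonded to C4. Two products come out. One has the methyl group on Se2, with O9 singly bonded to Se2 and the former H1 on O9. The other is an alkene: C4 with its two methyl groups, doubly bonded to C1, and C1 with one hydrogen and the pentafluorophenyl ring. One bond forms and two break in the drawing. H1-O9 forms. H1-C1 breaks, and H1 passes from C1 to O9. C4-Se2 breaks, and the carbon fragment leaves selenium as the alkene. C1-C4 rises to a double bond.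

The barriers told here are electronic energies, all at B3LYP-D3(BJ)/def2-SVP; each barrier stands above the reactant at its lowest located minimum; a solvent model enters by single points alone, on the geometries optimised in the gas phase.

For this step the calculation gives a barrier of 18.3 kcal/mol in a conductor-like polarizable continuum model of acetonitrile and of 17.9 kcal/mol in the SMD (solvation model based on density) continuum model of acetonitrile, and the shift is -0.4 kcal/mol.

In the class as counted, 148 steps, the median shift of the barrier is -0.4 kcal/mol; eight of ten lie between -0.7 kcal/mol and -0.1 kcal/mol; this step, itself counted, lies within that span.

For a further step that belongs to this class, the barrier in the SMD model of acetonitrile is estimated as the one in the conductor-like model of acetonitrile less 0.4 kcal/mol; that estimate has a margin of 0.3 kcal/mol, the span's greatest distance from the median; the margin is as wide as the shift scatters in the class and says nothing of a model's accuracy; the margin of this class is larger than half of its median shift (0.3 kcal/mol against 0.4 kcal/mol): in eight of ten counted steps the barrier shifts the same way, by -0.7 kcal/mol at one end and -0.1 kcal/mol at the other, so the class gives the direction and not the size.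

For the step at hand, 18.3 kcal/mol less 0.4 kcal/mol gives 17.9 kcal/mol, the very value computed in the SMD model of acetonitrile, to the tenth; without the 0.4 kcal/mol of the rule the gap is 0.4 kcal/mol. On the same geometries the more reliable ωB97M-V/def2-TZVP puts this step's gas-phase barrier 7.7 kcal/mol higher than B3LYP-D3(BJ)/def2-SVP does.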